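`O=C1CC[N+:5](=[CH2:6])[N-:8]1.CC[C:7]#[C:3]C>>CC[C:7]1=[C:3](C)[N:8]2C(=O)CC[N:5]2[CH2:6]1`

`O=C1CC[N+:5](=[CH2:6])[N-:8]1.CS[C:7]#[C:3]C>>CS[C:7]1=[C:3](C)[N:8]2C(=O)CC[N:5]2[CH2:6]1`

As drawn, from left to right, either reaction is a 1,3-dipolar cycloaddition of an azomethine imine to an alkyne.

Same in the ethyl member and the methylthio member: the azomethine imine `[CH2:6]=[N+:5]1CCC(=O)[N-:8]1`, and a methyl group on C3 of the alkyne. The imine is a five-membered ring of two adjacent nitrogens, two methylene carbons and a carbonyl carbon, with one further methylene outside the ring. As drawn, N5 carries the positive charge and the double bond to C6; N8 carries the negative charge and is bonded to the carbonyl carbon. Bond changes, identical for both: C6-C7 forms and N8-C3 forms, and no bond is drawn as breaking. C6-N5 drops to a single bond, and C7-C3 goes from triple to double. The one changed group sits on C7: the ethyl member has an ethyl group there, bonded through carbon, and the methylthio member has a methylthio group, bonded through sulfur. That puts the varied group directly on an atom that takes on a new bond. Each product is a bicycle of two five-membered rings. N5 and N8 are the atoms the rings share. In the new ring, C7 and C3 are joined by a double bond, and C6 is a ring methylene between N5 and C7.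

One set of geometries, from B3LYP-D3(BJ)/def2-SVP, serves both levels; which barrier is the lower is said only for gaps over 1.0 kcal/mol; every barrier below is an electronic energy in the gas phase; the zero of both barriers is the separated molecules.

At M06-2X/def2-TZVP, the ethyl member has a barrier of 12.3 kcal/mol and the methylthio member one of 8.9 kcal/mol: the methylthio member has the lower barrier, by 3.4 kcal/mol.

At ωB97M-V/def2-TZVP one finds a barrier of 10.9 kcal/mol for the ethyl member and of 7.4 kcal/mol for the methylthio member, a gap of 3.5 kcal/mol with the methylthio member as the lower.

With the change of level the ethyl member's barrier moves by -1.4 kcal/mol and the methylthio member's by -1.5 kcal/mol: the gap (the methylthio member's barrier less the ethyl member's) goes from -3.4 kcal/mol to -3.5 kcal/mol and so moves by 0.1 kcal/mol.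

For the 158 pairs counted in this class, which 167 reactions make up, the sizes of the moves have these medians: 1.0 kcal/mol for a barrier, 0.2 kcal/mol for a gap; for eight of ten gaps the move is 0.3 kcal/mol or less; the order that is called at M06-2X/def2-TZVP, in 119 pairs, stands at ωB97M-V/def2-TZVP in 119, is turned round in none and is too close to call in none; the count takes in this pair too.

As for a further pair of this class, the gap at ωB97M-V/def2-TZVP is usually found within 0.3 kcal/mol of the gap at M06-2X/def2-TZVP; a single barrier is another matter: its median move, 1.0 kcal/mol, is at least twice the gap's, 0.2 kcal/mol; these numbers are on the change of level alone, not on how true either level is.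

Here the gap moves by 0.1 kcal/mol, which is within the allowance of 0.3 kcal/mol; and the order stands: the lower barrier is the methylthio member's at M06-2X/def2-TZVP and at ωB97M-V/def2-TZVP.

How often such an estimate holds was counted on some computed cases of the class; for further cases it may hold less often.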